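Start at the ring of `O=C([C:1]1=[CH:11][CH2:12][CH2:2][CH:10]=[CH:13]1)C(F)(F)F`. C1 carries the trifluoroacetyl group, the only substituent on the ring. C1 is doubly bonded to C11 and singly bonded to C13, and C13 is doubly bonded to C10, a diene inside the ring. Further round stand C12, attached to C11, and C2, attached to C10. C12 and C2 are bonded to each other, and they are the ring's only saturated carbons, each with two hydrogens. One hydrogen on each is named here after its carbon: H12 on C12 and H2 on C2. Neither of these carbons bears the trifluoroacetyl group: C11 stands between C12 and C1, while C10 and C13 stand between C2 and C1.

The partner `N#C/[CH:3]=[CH:8]\C#N` is a small alkene. C3 and C8 share the double bond, each bears one cyano group and one hydrogen, and the cyano groups are cis as drawn.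

The whole reaction as drawn: `O=C(C(F)(F)F)[C:1]1=[CH:11][CH2:12][CH2:2][CH:10]=[CH:13]1.N#C/[CH:3]=[CH:8]\C#N>>O=C(C(F)(F)F)[c:1]1[cH:11][cH:12][cH:2][cH:10][cH:13]1.N#C[CH2:3][CH2:8]C#N`.

Count the hydrogens across the arrow. The former H12 now sits on C3 and the former H2 on C8. Two bonds break, H12-C12 and C2-H2, and two form, H12-C3 and H2-C8, all in the same step. The hydrogens come from neighbouring ring carbons and land on neighbouring alkene carbons. No carbon-carbon bond forms between the two molecules. The ring ends as the phenyl ring of `O=C([c:1]1[cH:11][cH:12][cH:2][cH:10][cH:13]1)C(F)(F)F`, with the trifluoroacetyl group still on C1. The alkene ends as the saturated chain of `N#C[CH2:3][CH2:8]C#N`, with one cyano group still on C3 and one on C8. This step has one saddle point, and H12 and H2 both pass across it. How high is it?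

Energies are electronic, at B3LYP-D3(BJ)/def2-SVP; the barrier is counted from the complex of the two partners; each number in a solvent rests on single points at the gas-phase geometries and is set against the gas phase; 0.5 kcal/mol or less counts as about the same. For this double hydrogen transfer the calculation gives a barrier of 27.5 kcal/mol in the gas phase. In acetonitrile the conductor-like model lowers the barrier by 2.8 kcal/mol and SMD lowers it by 3.2 kcal/mol. In toluene the conductor-like model lowers the barrier by 1.5 kcal/mol and SMD lowers it by 1.4 kcal/mol. In the conductor-like model the barrier comes out 1.3 kcal/mol lower in acetonitrile than in toluene. Charges are IAO charges. The named atoms are the ring carbons C1, C11, C12, C2, C10 and C13, the alkene carbons C3 and C8, and the hydrogens H12 and H2: H12-C12 and C2-H2 break, H12-C3 and H2-C8 form, C3-C8 drops to a single bond, C12-C2, C12-C11, C2-C10 and C1-C13 gain double-bond character, and C10-C13 and C1-C11, drawn double in the reactant ring, turn into bonds of the phenyl ring. Signs aside, the named atoms bear about as much charge at the transition state as at the reactant end of the path. Of every 100 steps computed alike whose named atoms bear about as much charge, signs aside, at the transition state, acetonitrile in the conductor-like model lowers the barrier in 46, leaves it about the same in 36 and raises it in 18: this step is one of the 46 with the lower barrier; in SMD acetonitrile lowers this step's barrier. B3LYP-D3(BJ)/def2-SVP puts this step's gas-phase barrier too low: on the same geometries ωB97M-V/def2-TZVP gives 36.2 kcal/mol.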